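On the board stands `O=[C:6]=[C:4](Cl)Cl.C[C:3]#[C:2]CC#N>>C[C:3]1=[C:2](CC#N)[C:6](=O)[C:4]1(Cl)Cl`, and the bonds to be made are C4-C3 and C6-C2. Nothing is broken outright as drawn. C4-C6 drops to a single bond, and C2-C3 goes from a triple bond to a double bond. Let us read the atoms off the labels. C4 carries both chlorines and C6 carries the oxygen, while C3 carries the methyl group and C2 carries the methylene group that leads to the cyano group. In the product C4 is joined to C3, C3 to C2, C2 to C6 and C6 to C4, so a four-membered ring closes. As drawn, from left to right, this step is a [2+2] cycloaddition of a ketene with an alkyne to a cyclobutenone.

We have two questions on the board now. How high is the saddle point between these two sides, and what is the reaction energy? Then, keeping the structures, how far do those numbers differ from level to level? The saddle point and the minima on both sides come from an optimisation at B3LYP-D3(BJ)/def2-SVP, and every other level we take up is a single point on those structures. What follows is electronic energy at B3LYP-D3(BJ)/def2-SVP in the gas phase, with each barrier counted from the separated molecules, wherever nothing else is named. For the pass between the two sides, we start from a barrier that comes to 7.4 kcal/mol above the separated molecules, in electronic energy at B3LYP-D3(BJ)/def2-SVP in the gas phase. Across the whole step, from the left of the board to the right, we write down a reaction energy of -61.9 kcal/mol between the separate, relaxed molecules of the two sides, in electronic energy at B3LYP-D3(BJ)/def2-SVP in the gas phase.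

Now we draw one column for each of the other levels. We begin with the basis sets and hold on to the functional of the geometry's level. The first column opens with a barrier that comes to 5.9 kcal/mol above the separated molecules, in electronic energy at B3LYP-D3(BJ)/6-31G(d)//B3LYP-D3(BJ)/def2-SVP in the gas phase. Beneath that entry we put a reaction energy of -63.8 kcal/mol between the separate, relaxed molecules of the two sides, in electronic energy at B3LYP-D3(BJ)/6-31G(d)//B3LYP-D3(BJ)/def2-SVP in the gas phase. What is the shift against our starting entry? In electronic energy in the gas phase, the change from B3LYP-D3(BJ)/def2-SVP to B3LYP-D3(BJ)/6-31G(d)//B3LYP-D3(BJ)/def2-SVP lowers the barrier, counted from the separated molecules, by 1.5 kcal/mol.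

We keep the same functional for the second column and take the other basis set on our list. Its top entry is a barrier that comes to 9.9 kcal/mol above the separated molecules, in electronic energy at B3LYP-D3(BJ)/def2-TZVP//B3LYP-D3(BJ)/def2-SVP in the gas phase. Under it goes a reaction energy of -54.9 kcal/mol between the separate, relaxed molecules of the two sides, in electronic energy at B3LYP-D3(BJ)/def2-TZVP//B3LYP-D3(BJ)/def2-SVP in the gas phase. And the shift here? In electronic energy in the gas phase, the change from B3LYP-D3(BJ)/def2-SVP to B3LYP-D3(BJ)/def2-TZVP//B3LYP-D3(BJ)/def2-SVP raises the barrier, counted from the separated molecules, by 2.5 kcal/mol.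

Now we hold that basis set and change the functional. The third column opens with a barrier that comes to 13.7 kcal/mol above the separated molecules, in electronic energy at M06-2X/def2-TZVP//B3LYP-D3(BJ)/def2-SVP in the gas phase. Beneath it we put a reaction energy of -55.0 kcal/mol between the separate, relaxed molecules of the two sides, in electronic energy at M06-2X/def2-TZVP//B3LYP-D3(BJ)/def2-SVP in the gas phase. What do we write for the shift? In electronic energy in the gas phase, the change from B3LYP-D3(BJ)/def2-SVP to M06-2X/def2-TZVP//B3LYP-D3(BJ)/def2-SVP raises the barrier, counted from the separated molecules, by 6.3 kcal/mol.

A final column remains, with the same basis set and another functional. It opens with a barrier that comes to 13.4 kcal/mol above the separated molecules, in electronic energy at ωB97M-V/def2-TZVP//B3LYP-D3(BJ)/def2-SVP in the gas phase. Under that stands a reaction energy of -59.3 kcal/mol between the separate, relaxed molecules of the two sides, in electronic energy at ωB97M-V/def2-TZVP//B3LYP-D3(BJ)/def2-SVP in the gas phase. What is the last shift on the board? In electronic energy in the gas phase, the change from B3LYP-D3(BJ)/def2-SVP to ωB97M-V/def2-TZVP//B3LYP-D3(BJ)/def2-SVP raises the barrier, counted from the separated molecules, by 6.0 kcal/mol.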